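What the forecaster could see was the drawn reaction, `C[O:4][CH:9](C)C.N[CH:3]=[O:6]>>C[O:4][CH:3](N)[O:6][CH:9](C)C`, the list of bonds that change, and the setting of the calculation; what it could not see was any energy, any length or any bond order. The structures themselves say this much. The ether `C[O:4][CH:9](C)C` carries O4 between a methyl group and the secondary carbon C9, which bears two further methyl groups. The amide `N[CH:3]=[O:6]` carries an amino group on the carbonyl carbon C3, which is doubly bonded to O6. In the product `C[O:4][CH:3](N)[O:6][CH:9](C)C`, C3 bears the amino group and two oxygen atoms. Between the two drawings O4-C3 forms, C9-O6 forms and C9-O4 breaks, while C3-O6 drops to a single bond. The four reacting atoms make up a ring of four atoms at the transition state.

From this the forecaster reasoned toward a barrier. It thought that nothing in the structures would ease a four-membered exchange of this kind. The forecaster argued that O6 would have to approach C9 from the side on which O4 departs, and it judged such a transfer at a secondary carbon to be costly. The carbonyl pi bond, it reasoned, would have to be given up while the new sigma bonds were only partly made. In the forecaster's view the amino group should make O6 somewhat more basic but C3 less electrophilic, so that it would offer little help to the addition of O4. The two methyl groups on C9 were expected to stabilise a developing positive charge there a little. The forecaster concluded that the barrier should be high. On the position of the transition state, the forecaster reasoned that bonds to oxygen are exchanged for bonds to oxygen, so that the overall energy change should be small and the saddle point should be pushed to neither side. It therefore pictured C9 poised between the two oxygen atoms, with C9-O4 expected to be clearly stretched. The bond O4-C3 was expected to be about half made and still somewhat long.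

The energies are electronic energies at B3LYP-D3/TZVP in the gas phase, each side as the set optimised it, each molecule on its own: the energies and the saddle point come from the RGD1 data set, which assigned the saddle point to this reaction with a trained classifier and reports no path followed from it at a DFT level. Ours are the bond orders (Wiberg, IAO basis) and the IAO charges, at B3LYP-D3(BJ)/def2-SVP on the set's geometries.

The geometry of the saddle point comes before the energies. For the bond from the ether oxygen to the carbonyl carbon, the optimised structure has O4-C3 at 1.53 Å at the transition state. On that distance, the forecast of 1.90 Å for O4-C3 was 0.37 Å too long. The breaking bond of the ether appears as C9-O4 at 2.16 Å. The forecast of 2.05 Å for C9-O4 was 0.11 Å too short, which counts as a hit. The remaining contact of the ring closes the comparison of lengths: C9-O6 at the transition state, 2.36 Å, is longer than C9-O4, 2.16 Å.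

Bond orders describe the same picture in another measure. Within the ring the calculation finds O4-C3 with a bond order of 0.73 at the transition state and C9-O4 with a bond order of 0.28, and the carbonyl bond appears as C3-O6 with a bond order of 1.25. Expressed as shares of each bond's change, O4-C3 stands at 76% of its change in bond order, and C9-O4 stands at 71% of its change in bond order. For the second forming bond, C9-O6 stands at 33% of its change in bond order. Two statements on relative progress can be made: O4-C3 is further along than C9-O6 at the transition state, and at the transition state, C9-O4 is further along than C9-O6. Over the whole set, on average the three forming and breaking bonds stand at 60% of their change in bond order at the transition state. As to where the saddle point lies between the two sides, the blind forecast that the transition state would be central holds: this is a central transition state.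

The energies remain. The balance between the two sides is a reaction energy that comes to 5.5 kcal/mol. Seen from the product, the back reaction faces a 65.6 kcal/mol reverse barrier above the product. In the forward direction the data set has a 71.1 kcal/mol barrier above the separate reactants. Against this figure, the blind forecast of 58.0 kcal/mol for the barrier was 13.1 kcal/mol too low.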